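`CCOC(=O)/[CH:8]=[CH:2]/[O:3][CH2:1][C:6]#[CH:7]>>CCOC(=O)[C@H:8]([CH:7]=[C:6]=[CH2:1])[CH:2]=[O:3]`

`c1cc(/[CH:8]=[CH:2]/[O:3][CH2:1][C:6]#[CH:7])ccn1>>c1cc([C@@H:8]([CH:7]=[C:6]=[CH2:1])[CH:2]=[O:3])ccn1`

The pair shown is made of two reactions of a single class: each time, from left to right as drawn, a propargyl Claisen-type [3,3]-sigmatropic rearrangement to an allene.

The single change between the two structures is the group on C8: an ethoxycarbonyl group in the ethoxycarbonyl member, a 4-pyridyl ring in the 4-pyridyl member. Left-hand side of each: an open chain with O3 as its link, bonded to C2 on one hand and to C1 on the other. C2 is double-bonded to C8, and C1 carries the terminal alkyne C6-C7, with C7 as the end carbon bearing hydrogen. Right-hand side of each: an aldehyde and an allene on the same carbon, C8. The new bond is C8-C7, a carbon-carbon single bond. The bond that is gone is O3-C1. The drawn multiplicities differ too: C2-O3 is single on the left and double on the right, the aldehyde carbonyl; C8-C2 is double on the left and single on the right; C1-C6 is single on the left and double on the right; C6-C7 is triple on the left and double on the right, completing the allene C7, C6, C1. The changed group sits directly on C8, an atom whose bonds change, on both sides: a vinylic carbon on the left, and on the right a saturated carbon that also holds C2, C7 and one hydrogen.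

Which member has the lower, that is the more negative, reaction energy is said only for differences above 1.0 kcal/mol; both reaction energies are defined alike: the difference between the reactant and the product, each at its lowest located minimum, with the left-hand side subtracted; neither the kind of energy nor the medium changes: each number is an electronic reaction energy in the gas phase; the same structures, those optimised at B3LYP-D3(BJ)/def2-SVP, are used at both levels.

For the reaction energy at B3LYP-D3(BJ)/def2-SVP the calculation returns -15.9 kcal/mol for the ethoxycarbonyl member and -19.1 kcal/mol for the 4-pyridyl member; the two differ by 3.2 kcal/mol, with the 4-pyridyl member the lower.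

At B3LYP-D3(BJ)/def2-TZVP the ethoxycarbonyl member shows a reaction energy of -16.2 kcal/mol, the 4-pyridyl member one of -18.8 kcal/mol; the two differ by 2.6 kcal/mol, with the 4-pyridyl member the lower.

Run the 4-pyridyl member's reaction forwards and the ethoxycarbonyl member's backwards, on paper: the energy of that exchange is the 4-pyridyl member's reaction energy less the ethoxycarbonyl member's.

Putting B3LYP-D3(BJ)/def2-TZVP in place of B3LYP-D3(BJ)/def2-SVP shifts the ethoxycarbonyl member's reaction energy by -0.3 kcal/mol and the 4-pyridyl member's by +0.3 kcal/mol; the difference reads -3.2 kcal/mol at B3LYP-D3(BJ)/def2-SVP and -2.6 kcal/mol at B3LYP-D3(BJ)/def2-TZVP and so changes by 0.6 kcal/mol.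

The count for this class covers 80 pairs built from 55 reactions: the median sizes are 0.3 kcal/mol for the shift of a reaction energy and 0.5 kcal/mol for the change of a difference; in eight pairs out of ten the change stays at 0.9 kcal/mol or less; a lower member can be named at B3LYP-D3(BJ)/def2-SVP in 70 pairs: at B3LYP-D3(BJ)/def2-TZVP the same member is lower in 66, the other in none, and the call is too close in 4; this pair was itself counted for the class.

If a pair is a new one of this class, no correction is applied: the difference at B3LYP-D3(BJ)/def2-SVP is taken over at B3LYP-D3(BJ)/def2-TZVP, and eight times out of ten that misses by 0.9 kcal/mol or less; the ranking is kept in 66 of 70 ranked pairs; in this class one reaction energy alone shifts no more than a difference changes: 0.3 kcal/mol against 0.5 kcal/mol in the median; the counts compare one setting with the other and give no verdict on either level.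

This pair: a change of 0.6 kcal/mol in the difference, within the 0.9 kcal/mol that covers eight pairs in ten; and the 4-pyridyl member keeps the lower reaction energy from B3LYP-D3(BJ)/def2-SVP to B3LYP-D3(BJ)/def2-TZVP.

How often such an estimate holds was counted on some computed cases of the class; for further cases it may hold less often.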